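Look first at what sits on the reacting atoms, and take the methyl member as your drawing: `C[CH:3]=[C:8]=O.C1CCC(C[CH:5]=[O:6])C1>>C[C@@H:3]1[C:8](=O)[O:6][C@@H:5]1CC1CCCC1`. In the ketene `C[CH:3]=[C:8]=O`, C3 bears a hydrogen and the methyl group, and it is double-bonded to C8, which also carries a doubly bonded oxygen. In the aldehyde `[O:6]=[CH:5]CC1CCCC1`, C5 bears a hydrogen and a methylene group joined to a cyclopentane ring, and O6 is double-bonded to C5.

What has to happen between these two molecules? Two bonds form, C3-C5 and C8-O6. C3-C8 drops to a single bond, and C5-O6 drops to a single bond. As drawn, the product holds a four-membered ring of three carbons and one oxygen, and the ketene's oxygen stays on that ring as a carbonyl group.

What differs from member to member? The group on C3, the atom that takes up the new bond to C5. The other three ketenes are `O=[C:8]=[CH:3]F`, `O=[C:8]=[CH:3]Br` and `O=[C:8]=[CH:3]Cl`, for the fluoro, bromo and chloro members. You can sort the four at a glance: those three have a halogen bonded straight to C3, and the methyl member has a carbon there. The aldehyde is the same in all four.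

Now, what would you forecast from the drawings alone? The forecaster reasoned that O6 would add to C8 and push electron density out onto C3. Whatever sits on C3 should then decide the barrier through how well it tolerates that negative charge and how electrophilic it leaves C8. The forecaster argued that polarizable groups pulling on electrons should lower the barrier, and that groups pushing electrons in should raise it. Bromine was expected to stabilize the charge at C3 best and to give the lowest barrier. Chlorine should come next as a smaller and less polarizable atom. The forecaster thought that lone pairs on fluorine would donate back into the carbon skeleton and would put its barrier above those of the two heavier halogens. The methyl group was expected to offer no stabilization as a net donor and to give the highest barrier of the four.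

Time to turn to the calculation. Unless something else is named, an energy here is an electronic energy at ωB97M-V/def2-TZVP on geometries from B3LYP-D3(BJ)/def2-SVP in the gas phase, and a barrier is counted from the complex of the two partners. How high are the barriers, then? The blind forecast that the barriers would rise in the order the bromo member, the chloro member, the fluoro member and the methyl member does not hold: in rising order of the barrier in electronic energy above the complex of the two partners at ωB97M-V/def2-TZVP//B3LYP-D3(BJ)/def2-SVP in the gas phase: the fluoro member, 17.6 kcal/mol; the chloro member, 21.2 kcal/mol; the bromo member, 22.6 kcal/mol; the methyl member, 28.1 kcal/mol. The calculation finds a range of 10.5 kcal/mol between the lowest and the highest value of the barrier in electronic energy above the complex of the two partners at ωB97M-V/def2-TZVP//B3LYP-D3(BJ)/def2-SVP in the gas phase in the series. Beside it stands a range of 10.4 kcal/mol between the lowest and the highest value of the barrier in electronic energy above the complex of the two partners at B3LYP-D3(BJ)/def2-SVP in the gas phase in the series.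

Which quantity changes from member to member along with these barriers? Take one at a time, and begin with charges. You need one convention for these: the bond orders are of Wiberg's kind, in the IAO basis and the charges are IAO charges, at B3LYP-D3(BJ)/def2-SVP. Which atom do you look at? C3, the one that carries the group that varies. In the computed structures, in rising order of the charge on C3 at the transition state: the bromo member, -0.39 e; the chloro member, -0.34 e; the methyl member, -0.29 e; the fluoro member, -0.04 e. Does the charge on C3 go along with the barrier?

Among the four members, in four of the six pairs that differ in both, the lower barrier in electronic energy above the complex of the two partners at ωB97M-V/def2-TZVP//B3LYP-D3(BJ)/def2-SVP in the gas phase goes with the less negative charge on C3 at the transition state, in the other two with the more negative: the two do not go one way together.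

Now look at the other three reacting atoms, C8, C5 and O6, and compare two members. The fluoro member has C8 with a charge of 0.42 e at the transition state of the fluoro member, C5 with a charge of 0.24 e and O6 with a charge of -0.39 e. The bromo member has C8 with a charge of 0.45 e at the transition state of the bromo member, C5 with a charge of 0.25 e and O6 with a charge of -0.39 e.

What about the distance across the new carbon-carbon contact? The optimised structures have C3-C5 measuring 2.38 Å at the transition state of the fluoro member and C3-C5 measuring 2.32 Å at the transition state of the bromo member. Beside these you can set C3-C5 measuring 2.35 Å at the transition state of the methyl member and C3-C5 measuring 2.35 Å at the transition state of the chloro member.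

How far have the two new bonds come by the transition state? The transition state is early in all four members. C3-C5 has covered 24% of the way to its product bond order at the transition state of the fluoro member, and C8-O6 has covered 35% of the way to its product bond order. Turning to the methyl member, C3-C5 has covered 30% of the way to its product bond order at the transition state of the methyl member, and C8-O6 has covered 42% of the way to its product bond order.

That leaves the two ends of the path. Now the reaction energies. In the calculation, in rising order of the reaction energy in electronic energy between the minima at the two ends of the path at ωB97M-V/def2-TZVP//B3LYP-D3(BJ)/def2-SVP in the gas phase: the fluoro member, -39.6 kcal/mol; the chloro member, -33.9 kcal/mol; the bromo member, -32.3 kcal/mol; the methyl member, -28.8 kcal/mol. Does the reaction energy go along with the barrier here?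

Among the four members, the reaction energy between the minima at the two ends of the path rises with the barrier in electronic energy above the complex of the two partners at ωB97M-V/def2-TZVP//B3LYP-D3(BJ)/def2-SVP in the gas phase.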